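Which atoms join in this step, and how firm is the figure attached to it?

Let us begin with the groups on the reacting atoms, as drawn: `C[C:3]#[N+:6][CH2-:1].C[C:5](C(F)(F)F)=[CH2:4]>>C[C:3]1=[N:6][CH2:1][C@@:5](C)(C(F)(F)F)[CH2:4]1`. As drawn, from left to right, this step is a 1,3-dipolar cycloaddition of a nitrile ylide to an alkene.

On the left, C3 bears a methyl group and is joined by a triple bond to N6, which carries the formal positive charge. N6 is also bonded to C1, a methylene end that carries the formal negative charge. In the alkene, C4 is a methylene end and C5 bears a methyl group and a trifluoromethyl group, with a double bond between C4 and C5.

The right side holds one neutral molecule, a five-membered ring with one nitrogen in it. The ring runs C3, N6, C1, C5, C4. Two bonds form, C3-C4 and C1-C5, and nothing breaks outright. C4-C5 drops to a single bond. N6 now stands doubly bonded to C3, and the formal charges are gone from N6 and C1. C5 now holds four different groups: the methyl group, the trifluoromethyl group, C1 and C4. The drawing gives this centre one definite configuration.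

Both levels are run on one set of geometries, from B3LYP-D3(BJ)/def2-SVP; all energies are electronic energies in the gas phase; a reaction energy is the difference between the separate, relaxed molecules of the two sides. From B3LYP-D3(BJ)/def2-SVP to B3LYP-D3(BJ)/def2-TZVP this step's reaction energy goes from -74.1 kcal/mol to -68.5 kcal/mol; the shift is +5.6 kcal/mol. Among the 262 steps counted for this class, the median shift is +4.9 kcal/mol and eight of ten fall between +4.1 kcal/mol and +5.8 kcal/mol; this step, one of those counted, lies inside that span. For a further step in this class, the estimate of the reaction energy at B3LYP-D3(BJ)/def2-TZVP is the value at B3LYP-D3(BJ)/def2-SVP plus 4.9 kcal/mol, give or take 0.9 kcal/mol, that span's farthest reach from its median; it is the shift's spread that the margin measures: how near either level comes to the true value is another matter. On this step: -74.1 kcal/mol plus 4.9 kcal/mol gives -69.2 kcal/mol; at B3LYP-D3(BJ)/def2-TZVP the calculation gives -68.5 kcal/mol; the difference, 0.7 kcal/mol, is inside the margin. B3LYP-D3(BJ)/def2-TZVP puts this step's reaction energy too high: on the same geometries ωB97M-V/def2-TZVP gives -80.8 kcal/mol.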